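Bonds to make, reading `C/[N:6]=[N+:9](\C)[N-:4]C(=O)C(F)(F)F.CO[C:2]#[C:1]C>>CO[C:2]1=[C:1](C)[N:4](C(=O)C(F)(F)F)[N:9](C)[N:6]1C`: N6-C2 and N4-C1, both new on the product side, and no pair of atoms drawn as bonded on the left comes apart. The step drawn here, read from left to right, is a 1,3-dipolar cycloaddition of an azimine to an alkyne.

Left side, molecule by molecule. The azimine is an open chain of three nitrogens, N6, N9 and N4. N6 carries a methyl group and is drawn double to N9. N9, the middle nitrogen, carries the other methyl group and the formal plus charge. N4 carries the formal minus charge and a trifluoroacetyl group, attached through its carbonyl carbon. The alkyne has no hydrogen on either triple-bond carbon: C2 bears a methoxy group, attached through oxygen, and C1 bears a methyl group.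

Right side: one neutral molecule, built on a ring of five atoms, three nitrogens and two carbons. N6-C2 joins the methyl-bearing end of the nitrogen chain to the methoxy-bearing carbon, and N4-C1 joins the trifluoroacetyl-bearing end to the methyl-bearing carbon. N6-N9 drops to a single bond. C2-C1, triple on the left, is drawn double in the ring. The formal charges of N9 and N4 are gone from the drawing: each ring nitrogen has three single bonds, one of them to its substituent.

Electronic energies in the gas phase are used throughout; only the level of the energy changes: the geometries are those of B3LYP-D3(BJ)/def2-SVP; a reaction energy is the difference between the separate, relaxed molecules of the two sides. This step's reaction energy is -71.4 kcal/mol at B3LYP-D3(BJ)/def2-SVP and -60.1 kcal/mol at B3LYP-D3(BJ)/def2-TZVP: a shift of +11.3 kcal/mol. In this class, with 413 steps counted, the same change of level shifts the reaction energy by +9.5 kcal/mol in the median, by +7.8 kcal/mol to +11.4 kcal/mol in eight of ten; this step is among those counted and lies inside that span. On a further step of the class, its reaction energy at B3LYP-D3(BJ)/def2-SVP plus 9.5 kcal/mol stands for the one at B3LYP-D3(BJ)/def2-TZVP, with a margin of 1.9 kcal/mol, that span's farthest reach from its median; the margin is on the shift between the two levels alone, not on how accurate either level is. For this step the rule yields -71.4 kcal/mol plus 9.5 kcal/mol, that is -61.9 kcal/mol, against -60.1 kcal/mol at B3LYP-D3(BJ)/def2-TZVP; 1.8 kcal/mol apart, inside the margin.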